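`C/[C:9](=[N:4]\c1ccccc1)[N-:8][N+:3]#[C:5]c1ccco1`

The bond to be made is C5-N4, and the reaction as drawn shows where it goes: `C/[C:9](=[N:4]\c1ccccc1)[N-:8][N+:3]#[C:5]c1ccco1>>C[c:9]1[n:4](-c2ccccc2)[c:5](-c2ccco2)[n:3][n:8]1`. No bond has to be broken outright. On the left, C5 carries the furan ring and is triply bonded to N3, which bears the formal positive charge. N8 next to it bears the formal negative charge. C9 carries the methyl group and is double-bonded to N4, which carries the phenyl ring. Closing C5-N4 joins the two ends of that open chain. The product `C[c:9]1[n:8][n:3][c:5](-c2ccco2)[n:4]1-c1ccccc1` has a five-membered ring. Its ring atoms run C9, N4, C5, N3, N8, and both formal charges are gone. C5-N3 starts as a triple bond and ends as a ring bond, C9-N4 starts as a double bond and ends as a ring bond, and N8-C9 gains double-bond character. As drawn, from left to right, this step is a ring closure of an N-imidoyl nitrile imine to a 4H-1,2,4-triazole.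

When someone quotes me a barrier, I want to know what it is worth. The structures of the saddle point and of the minima on both sides come from an optimisation at B3LYP-D3(BJ)/def2-SVP. Every other level here is a single point on those same structures. So the open questions are plain ones. What happens to the barrier when the level is swapped and the structures stay put? Which way does each swap push it, and by how much? And what becomes of the reaction energy?

Unless the sentence names something else, read every energy as electronic energy at B3LYP-D3(BJ)/def2-SVP in the gas phase and every barrier as measured from the minimum at the reactant end of the path. Start with the swap that keeps the functional and changes the basis set: going from B3LYP-D3(BJ)/def2-SVP to B3LYP-D3(BJ)/6-31G(d)//B3LYP-D3(BJ)/def2-SVP, in electronic energy in the gas phase, lowers the barrier, counted from the minimum at the reactant end of the path, by 1.1 kcal/mol. Next comes a swap of functional on the same basis set: going from B3LYP-D3(BJ)/def2-SVP to PBE0-D3(BJ)/def2-SVP//B3LYP-D3(BJ)/def2-SVP, in electronic energy in the gas phase, moves the barrier, counted from the minimum at the reactant end of the path, by 0.3 kcal/mol: the two values count as about the same. The third swap changes functional and basis set at once: going from B3LYP-D3(BJ)/def2-SVP to ωB97X-D/def2-TZVP//B3LYP-D3(BJ)/def2-SVP, in electronic energy in the gas phase, moves the barrier, counted from the minimum at the reactant end of the path, by 0.0 kcal/mol: the two values count as about the same.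

Now the barriers themselves, for the same levels in the same order, with one further level among them. Keeping the structures of the saddle point and of the minima on both sides as B3LYP-D3(BJ)/def2-SVP gave them, the barrier in electronic energy above the minimum at the reactant end of the path in the gas phase is 3.8 kcal/mol at B3LYP-D3(BJ)/def2-SVP, 2.7 kcal/mol at B3LYP-D3(BJ)/6-31G(d), 4.8 kcal/mol at M06-2X/6-31G(d), 4.1 kcal/mol at PBE0-D3(BJ)/def2-SVP and 3.8 kcal/mol at ωB97X-D/def2-TZVP.

The other end of the path comes next, the closed ring relative to the open chain. For that pair the calculation gives a -52.5 kcal/mol reaction energy in electronic energy between the minima at the two ends of the path at B3LYP-D3(BJ)/def2-SVP in the gas phase. In the same order stand a -54.6 kcal/mol reaction energy in electronic energy between the minima at the two ends of the path at B3LYP-D3(BJ)/6-31G(d)//B3LYP-D3(BJ)/def2-SVP in the gas phase and a -59.8 kcal/mol reaction energy in electronic energy between the minima at the two ends of the path at M06-2X/6-31G(d)//B3LYP-D3(BJ)/def2-SVP in the gas phase. The remaining two entries are a -57.7 kcal/mol reaction energy in electronic energy between the minima at the two ends of the path at PBE0-D3(BJ)/def2-SVP//B3LYP-D3(BJ)/def2-SVP in the gas phase and a -58.4 kcal/mol reaction energy in electronic energy between the minima at the two ends of the path at ωB97X-D/def2-TZVP//B3LYP-D3(BJ)/def2-SVP in the gas phase.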